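Let us begin with what stands on the board: `COC[C:5]#[N+:8][N-:9][C:2](C)=[O:1]>>COC[c:5]1[n:8][n:9][c:2](C)[o:1]1`. We read along the chain from the left. C5 carries a methoxymethyl group and is joined by a triple bond to N8, which bears the formal plus charge. N9, beside it, bears the formal minus charge and is joined to C2, the carbonyl carbon of an acetyl group, so C2 carries a methyl group and a double bond to O1. The two ends of this chain are C5 and O1, and those are the atoms we watch. The step drawn here, read from left to right, is a ring closure of an N-acyl nitrile imine to a 1,3,4-oxadiazole.

The product, `COC[c:5]1[n:8][n:9][c:2](C)[o:1]1`, is a ring of five atoms. One new bond is drawn: C5-O1 forms. Nothing is drawn as breaking. Around the ring the drawing rearranges what is already there: C2-O1 drops to a single bond and N9-C2 rises to a double bond. The triple bond C5-N8 gives way to a double bond in the ring.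

So what do we ask? How long is C5-O1 at the saddle point, and how much of the new bond exists there? Have the bonds around the ring moved over that same stretch of the path? And does either end of the new bond take up or give away charge on the way?

The charges are IAO charges and the bond orders are of Wiberg's kind, in the IAO basis, at B3LYP-D3(BJ)/def2-SVP. The optimised saddle point has a C5-O1 distance of 2.33 Å at the transition state and a bond order of 0.21 for C5-O1. For comparison, the closed ring has a C5-O1 distance of 1.37 Å at the product end of the path. C5-O1 stands at 15% of its change in bond order at the transition state. Around the ring we read a bond order of 2.26 for C5-N8, a bond order of 1.63 for C2-O1 and a bond order of 1.22 for N9-C2. The saddle point is early.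

Now the two ends of the new bond and their charges. On the oxygen side we have O1 with a charge of -0.48 e at the reactant end of the path and O1 with a charge of -0.47 e at the transition state. Its partner shows C5 with a charge of 0.04 e at the reactant end of the path and C5 with a charge of 0.14 e at the transition state.

How high is the climb to this point? Unless something else is named, an energy here is an electronic energy at ωB97M-V/def2-TZVP on geometries from B3LYP-D3(BJ)/def2-SVP in the gas phase, and a barrier is counted from the reactant at its lowest located minimum. The barrier in electronic energy above the reactant at its lowest located minimum in the gas phase, always with the saddle point and the minima on both sides as optimised at B3LYP-D3(BJ)/def2-SVP, comes to 6.7 kcal/mol at B3LYP-D3(BJ)/def2-SVP, 5.6 kcal/mol at B3LYP-D3(BJ)/def2-TZVP, 5.4 kcal/mol at PBE0-D3(BJ)/def2-TZVP, 5.3 kcal/mol at ωB97X-D/6-311+G(d,p) and 3.9 kcal/mol at ωB97M-V/def2-TZVP. Does a surrounding medium change that picture? Going from the gas phase to the SMD (solvation model based on density) continuum model of acetonitrile at B3LYP-D3(BJ)/def2-SVP, in electronic energy, moves the barrier, counted from the reactant at its lowest located minimum, by 0.0 kcal/mol, which counts as about the same. And where does the step end? The ring closure finishes with a -41.4 kcal/mol reaction energy in electronic energy between the separate, relaxed molecules of the two sides at ωB97M-V/def2-TZVP//B3LYP-D3(BJ)/def2-SVP in the gas phase.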